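At the reactant end there are two separate molecules. One is `CC(=O)[CH:3]=[N+:1]=[N-:2]`, in which C3 bears the acetyl group and is joined to N1, which in turn is joined to the terminal N2. N1 carries the formal positive charge and N2 the negative one. The other is `C/[CH:9]=[CH:5]/[N+](=O)[O-]`, in which C5 bears the nitro group and C9 bears a methyl group.

What has to happen to reach `CC(=O)[C@@H:3]1[N:1]=[N:2][C@H:9](C)[C@H:5]1[N+](=O)[O-]`? C3-C5 forms and N2-C9 forms, so a ring closes that holds C3, N1, N2, C9 and C5. C3-N1 drops to a single bond, and so does C5-C9. As drawn, the formal charges on N1 and N2 are gone in the product. At the transition state the reacting atoms form a ring of five atoms, with the acetyl carbonyl group s-cis to the C3-N1 bond.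

Several things are open. Does the ring close in one go, or is there a halt on the way? Where on the path does the top of the energy lie, and how high is it? How far has each of the two new bonds come at a given point?

Two conventions come in here. For the energies, the level is B3LYP-D3(BJ)/def2-SVP in the gas phase and the energies are given in electronic energy, unless something else is named; a barrier is counted from the complex of the two partners. For the bonds, the bond orders are of Wiberg's kind, in the IAO basis and the charges are IAO charges.

The question of a halt is settled by the profile: the path has a single stage.

Now to the location of the top. In the calculation the transition state lies at 47% of the stretch of the path in which the bonds change. Taken bond by bond, judged by how far the bond changes have come, the transition state is early.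

What do the two gaps, from C3 to C5 and from N2 to C9, look like close to that place? The computed path answers with a neighbouring point: at 51% of the stretch of the path in which the bonds change the electronic energy at B3LYP-D3(BJ)/def2-SVP in the gas phase is 22.1 kcal/mol above the complex of the two partners, with C3-C5 at 2.16 Å (bond order 0.41), N2-C9 at 2.01 Å (0.48).

At which places do the two new bonds reach the middle of their change? For the carbon-carbon contact, C3-C5 is half changed at 57% of the stretch of the path in which the bonds change. For the nitrogen-carbon contact, N2-C9 is half changed at 52% of that stretch.

The next thing to look at is the product end, where the ring atoms stand close to their final distances. How does the energy compare there with the starting complex, and what remains of the two gaps? In the optimised path at 95% of the stretch of the path in which the bonds change the electronic energy at B3LYP-D3(BJ)/def2-SVP in the gas phase is 7.4 kcal/mol below the complex of the two partners, with C3-C5 at 1.65 Å (bond order 0.89), N2-C9 at 1.59 Å (0.91).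

The height of the top remains. The climb comes out as a barrier of 22.3 kcal/mol in electronic energy above the complex of the two partners at B3LYP-D3(BJ)/def2-SVP in the gas phase. A second energy evaluation on the same geometries yields a barrier of 24.2 kcal/mol in electronic energy above the complex of the two partners at ωB97M-V/def2-TZVP//B3LYP-D3(BJ)/def2-SVP in the gas phase.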